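Before any bond has started to change, at the reactant end of the path, there is a single molecule, `COc1ccccc1C1(C(=O)N=[N+]=[N-])CC1`, an acyl azide built on a cyclopropane ring. With the reacting atoms labelled, the whole step is written `COc1ccccc1[C:7]1([C:1](=O)[N:4]=[N+:5]=[N-:9])CC1>>COc1ccccc1[C:7]1([N:4]=[C:1]=O)CC1.[N:5]#[N:9]`. As drawn, from left to right, this step is a Curtius rearrangement.

The atom to start from is C7, a quaternary carbon of the cyclopropane ring. Its four neighbours in the reactant are the two ring methylene carbons, one carbon of an aryl group and the carbonyl carbon C1. The aryl group is a phenyl ring with a methoxy group on the ring carbon next to the one bonded to C7, which places the methoxy group ortho to C7. C1 carries the carbonyl oxygen and N4, the nitrogen of the azide group that is bound to carbon. The azide chain runs from N4 through N5 to the terminal N9. As drawn, N4 has no formal charge, N5 bears the positive one and N9 the negative one, with double bonds along the chain.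

Between the two ends of the step, one bond forms and two break. C7-N4 forms. C7-C1 breaks. N4-N5 breaks, and this sets N5 and N9 free as dinitrogen, `[N:5]#[N:9]`, in which N5-N9 rises to a triple bond. C1-N4 rises to a double bond. The organic product is the isocyanate `COc1ccccc1[C:7]1([N:4]=[C:1]=O)CC1`, in which N4 is bound to C7 by a single bond and C1 has double bonds to N4 and to its oxygen. Both products are drawn with no formal charges.

Counting neighbours gives the same account. C7 has four on both sides of the arrow: three are the same atoms, and the fourth is C1 on the left and N4 on the right. N4 has two on both sides, with C7 in the place of N5. C1 goes from three neighbours to two. The two ring methylene carbons and the aryl group stay on C7 from one end of the step to the other, and the methoxy group stays on its ring carbon.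

How far a bond has come means the share that it has made of its change in Wiberg bond order between the path's two ends; energies are electronic, at B3LYP-D3(BJ)/def2-SVP, in the gas phase, counted from the minimum at the reactant end of the path. 38.7 kcal/mol is the barrier, -45.9 kcal/mol the reaction energy. The saddle point in numbers: C7-N4 2.18 Å (bond order 0.15), C7-C1 1.58 Å (bond order 0.76) and N4-N5 1.76 Å (bond order 0.52). At the saddle point the three forming and breaking bonds have come 34% of their way on the mean; its class, 165 steps computed alike, has a median of 35%, with eight of ten from 33% to 36%: this step lies at the lower edge of that span, within a point of its end. Up to a reaction energy of -47.7 kcal/mol, their median, these steps make up the more downhill half, with saddle points at a median of 35%; the other half at 35%: within a point of each other: in this class the two halves do not part; this step is of the less downhill half. Beside two other classes computed alike, from the most downhill on, each with its median reaction energy and the median of how far the bonds have come at its saddle points: this step's class, 165 steps: -47.7 kcal/mol, 35%; a four-electron ring opening of a 2H-oxete, 209 steps: -27.6 kcal/mol, 48%; a 1,3-dipolar cycloaddition of nitrous oxide to an alkene, 71 steps: +0.9 kcal/mol, 42%. Eight of ten or more of the steps of this step's class keep within 2 points of its median; allow for as much on a next step of the class. On the same geometries the more reliable ωB97M-V/def2-TZVP gives this step a barrier of 31.3 kcal/mol and a reaction energy of -53.6 kcal/mol. At ωB97M-V/def2-TZVP the median reaction energy for this step's class would be about -56 kcal/mol in place of -47.7 kcal/mol. At ωB97M-V/def2-TZVP the median reaction energy for the 1,3-dipolar cycloaddition of nitrous oxide to an alkene would be about -5 kcal/mol in place of +0.9 kcal/mol, so over half of the steps counted for it are downhill, not uphill.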